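What did the forecaster have to go on? Only the drawn structures, the list of bonds that change, and the question. It saw `CC(C)(N)C(N)C#N` on one side and `CC(C)=CN` with `N#CN` on the other, labelled as `C[C:1](C)([NH2:8])[CH:5](N)[C:2]#N>>C[C:1](C)=[CH:5]N.N#[C:2][NH2:8]`. It had no energy, no length and no bond order from any calculation.

The structures alone say this. N8 is the amino nitrogen on C1, the carbon that also bears two methyl groups. C5 is the neighbour of C1 and carries a second amino group and the cyano carbon C2. On the way to the products N8-C2 forms, while C5-C2 breaks and C1-N8 breaks. The reacting atoms C1, N8, C2 and C5 make a ring of four atoms at the transition state.

The forecaster reasoned that such a four-centre shift of nitrogen would be poorly set up geometrically. It thought that the cyano carbon would be a weak partner for a neutral amine in the gas phase. It expected some help from the two methyl groups on C1, which should steady positive charge there as the nitrogen leaves. It also expected the amino group on C5 to assist the cleavage by feeding into the new double bond. Weighing these, the forecaster concluded that the barrier would be large but still tempered by the substituents. For the geometry it expected the bond from C1 to nitrogen to be well stretched and the new bond to the cyano carbon to be only partly made. The forecaster judged that making and breaking would be about equally advanced, so that the transition state should be central.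

What has to be known first is the geometry of the saddle point. How stretched is the bond that lets the nitrogen go? The optimised structures have C1-N8 at 1.46 Å at the reactant end of the path and then C1-N8 at 2.07 Å at the transition state. The forecast of 2.05 Å for C1-N8 came out 0.02 Å too short, which counts as a hit. And the bond that receives the nitrogen? The saddle point shows N8-C2 at 1.49 Å, against N8-C2 at 1.33 Å at the product end of the path. On this distance, the blind forecast of 1.90 Å for N8-C2 at the transition state came out 0.41 Å too long. The third bond of the set goes from C5-C2 at 1.48 Å at the reactant end of the path to C5-C2 at 1.62 Å at the transition state.

Lengths do not say how far each bond has come; for that a measure is needed: the charges are IAO charges and the bond orders are of Wiberg's kind, in the IAO basis, at B3LYP-D3(BJ)/def2-SVP. By this measure N8-C2 has made 70% of its change in bond order at the transition state, and C1-N8 has made 58% of its change in bond order. For the carbon-carbon bond, C5-C2 has made 25% of its change in bond order. Making thus runs ahead of breaking, chiefly that of C5-C2, whereas the forecaster had expected them to be about equally advanced. Over the set, the three forming and breaking bonds have made 51% of their change in bond order on average. Where on the path does that place the saddle point? The blind forecast that the transition state would be central holds: the saddle point is central.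

How high is the climb? A convention comes first: energies are given in electronic energy at M06-2X/def2-TZVP//B3LYP-D3(BJ)/def2-SVP in the gas phase, unless something else is named, and a barrier is counted from the minimum at the reactant end of the path. Between the ends of the path the calculation finds a 14.4 kcal/mol reaction energy in electronic energy between the minima at the two ends of the path at M06-2X/def2-TZVP//B3LYP-D3(BJ)/def2-SVP in the gas phase. Does the choice of functional matter? The geometry's own level yields a barrier in electronic energy above the minimum at the reactant end of the path at B3LYP-D3(BJ)/def2-SVP in the gas phase that comes to 67.7 kcal/mol. A second single-point treatment returns a barrier in electronic energy above the minimum at the reactant end of the path at ωB97M-V/def2-TZVP//B3LYP-D3(BJ)/def2-SVP in the gas phase that comes to 75.8 kcal/mol. The reference treatment has a barrier in electronic energy above the minimum at the reactant end of the path at M06-2X/def2-TZVP//B3LYP-D3(BJ)/def2-SVP in the gas phase that comes to 77.4 kcal/mol. The blind forecast of 45.0 kcal/mol for the barrier in electronic energy above the minimum at the reactant end of the path at M06-2X/def2-TZVP//B3LYP-D3(BJ)/def2-SVP in the gas phase came out 32.4 kcal/mol too low.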